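Study notes on one step, for later: `c1ccc([C:9]#[N+:4][S-:5])cc1.c1cncc(C[C:8]#[CH:3])c1>>c1ccc(-[c:9]2[n:4][s:5][cH:3][c:8]2Cc2cccnc2)cc1`.

Start with the left side. In `[S-:5][N+:4]#[C:9]c1ccccc1` a phenyl ring sits on C9, and the chain runs from C9 through N4 to S5, with a formal plus charge on N4 and a formal minus charge on S5. In `[CH:3]#[C:8]Cc1cccnc1` the end carbon of the alkyne, C3, carries a hydrogen, and the inner carbon, C8, carries a methylene group that leads to a pyridine ring. Two bonds form: C9-C8 and S5-C3. That closes a five-membered ring of C9, N4, S5, C3 and C8 in `c1ccc(-[c:9]2[n:4][s:5][cH:3][c:8]2Cc2cccnc2)cc1`, with the phenyl ring still on C9 and the methylene group still on C8. The step drawn here, read from left to right, is a 1,3-dipolar cycloaddition of a nitrile sulfide to an alkyne.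

The saddle point and the minima on both sides were optimised at one level, B3LYP-D3(BJ)/def2-SVP. Every other level here is a single point on those geometries. How high is the barrier at each level? How far does each value stand from the one at the geometry's own level? What does the dispersion term contribute?

The level is B3LYP-D3(BJ)/def2-SVP in the gas phase, the energies are given in electronic energy and a barrier is counted from the separated molecules, unless something else is named. The starting number for this pair of molecules is a barrier that comes to 4.4 kcal/mol above the separated molecules, in electronic energy at B3LYP-D3(BJ)/def2-SVP in the gas phase. With the same basis set and the dispersion term switched off, the calculation has a barrier that comes to 19.4 kcal/mol above the separated molecules, in electronic energy at B3LYP/def2-SVP//B3LYP-D3(BJ)/def2-SVP in the gas phase. A different functional on that basis set brings a barrier that comes to 4.1 kcal/mol above the separated molecules, in electronic energy at PBE0-D3(BJ)/def2-SVP//B3LYP-D3(BJ)/def2-SVP in the gas phase. Then comes the second basis set, where the original functional and dispersion term give a barrier that comes to 7.3 kcal/mol above the separated molecules, in electronic energy at B3LYP-D3(BJ)/def2-TZVP//B3LYP-D3(BJ)/def2-SVP in the gas phase. Another single point on these geometries yields a barrier that comes to 11.1 kcal/mol above the separated molecules, in electronic energy at M06-2X/def2-TZVP//B3LYP-D3(BJ)/def2-SVP in the gas phase. The remaining one brings a barrier that comes to 8.6 kcal/mol above the separated molecules, in electronic energy at ωB97M-V/def2-TZVP//B3LYP-D3(BJ)/def2-SVP in the gas phase.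

Now the two ends of the path, product against reactants, in the same order. The geometry's own level has a reaction energy that comes to -79.1 kcal/mol between the separate, relaxed molecules of the two sides, in electronic energy at B3LYP-D3(BJ)/def2-SVP in the gas phase. With the dispersion term off, there is a reaction energy that comes to -66.8 kcal/mol between the separate, relaxed molecules of the two sides, in electronic energy at B3LYP/def2-SVP//B3LYP-D3(BJ)/def2-SVP in the gas phase. The other functional on that basis set brings a reaction energy that comes to -89.3 kcal/mol between the separate, relaxed molecules of the two sides, in electronic energy at PBE0-D3(BJ)/def2-SVP//B3LYP-D3(BJ)/def2-SVP in the gas phase. On the second basis set, the calculation has a reaction energy that comes to -76.1 kcal/mol between the separate, relaxed molecules of the two sides, in electronic energy at B3LYP-D3(BJ)/def2-TZVP//B3LYP-D3(BJ)/def2-SVP in the gas phase. Next comes a reaction energy that comes to -77.7 kcal/mol between the separate, relaxed molecules of the two sides, in electronic energy at M06-2X/def2-TZVP//B3LYP-D3(BJ)/def2-SVP in the gas phase. The remaining single point yields a reaction energy that comes to -85.6 kcal/mol between the separate, relaxed molecules of the two sides, in electronic energy at ωB97M-V/def2-TZVP//B3LYP-D3(BJ)/def2-SVP in the gas phase.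

Back to the barrier, this time as shifts, beginning with the dispersion term. At B3LYP-D3(BJ)/def2-SVP, in electronic energy, the D3(BJ) dispersion term lowers the barrier, counted from the separated molecules, by 15.0 kcal/mol. For the other functional on the same basis set, going from B3LYP-D3(BJ)/def2-SVP to PBE0-D3(BJ)/def2-SVP//B3LYP-D3(BJ)/def2-SVP, in electronic energy in the gas phase, moves the barrier, counted from the separated molecules, by 0.3 kcal/mol: the two values count as about the same. With the change of basis set, going from B3LYP-D3(BJ)/def2-SVP to B3LYP-D3(BJ)/def2-TZVP//B3LYP-D3(BJ)/def2-SVP, in electronic energy in the gas phase, raises the barrier, counted from the separated molecules, by 2.9 kcal/mol. Next in line, going from B3LYP-D3(BJ)/def2-SVP to M06-2X/def2-TZVP//B3LYP-D3(BJ)/def2-SVP, in electronic energy in the gas phase, raises the barrier, counted from the separated molecules, by 6.7 kcal/mol. And for the final level, going from B3LYP-D3(BJ)/def2-SVP to ωB97M-V/def2-TZVP//B3LYP-D3(BJ)/def2-SVP, in electronic energy in the gas phase, raises the barrier, counted from the separated molecules, by 4.2 kcal/mol.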